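The forecaster could see the structures and which bonds change. It could see no number from the calculation: no length, no charge, no energy. The reaction as drawn is `C[S:8]Cc1cc(F)cc(F)c1.C[CH:6](C)[Cl:5]>>C[S@@+:8](Cc1cc(F)cc(F)c1)[CH:6](C)C.[Cl-:5]`.

As drawn, from left to right, this step is a bimolecular alkylation of a sulfide by an alkyl halide to a sulfonium salt.

Partner A is `C[S:8]Cc1cc(F)cc(F)c1`, which bears S8, and partner B is `C[CH:6](C)[Cl:5]`, which bears Cl5 and C6. In partner A, S8 stands between a methyl group and a methylene group that leads to the ring. That ring has six carbon atoms, and two of them bear fluorine. In partner B, C6 is the central carbon of an isopropyl group and carries Cl5. The new bond S8-C6 forms and C6-Cl5 breaks. S8 ends with three carbon neighbours and a formal positive charge, and Cl5 leaves as chloride.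

How high should the barrier be? The forecaster reasoned that a soft and polarizable sulfur would attack carbon reasonably well. It reasoned that the fluorine-bearing ring would slightly dampen the donor strength of S8. The two methyl groups on C6 should obstruct the approach to its back side and stiffen the transition state. The continuum should help with the developing separation of charge. Two neutral partners becoming an ion pair should still cost a good deal. The forecaster concluded that the barrier would stand noticeably above that of a primary chloride.

How would the two changing bonds look at the top of the climb? The forecaster expected C6-Cl5 to be strongly stretched. It expected S8-C6 to remain considerably longer than a normal single bond between sulfur and carbon.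

Where on the path should the transition state sit? The cost of separating charge should shift it toward the products. The forecaster inferred that bond breaking would be advanced while the forming bond would still be long. The forecaster concluded that the transition state would be late.

Now the lengths. The optimised end structures have C6-Cl5 measuring 1.86 Å at the reactant end of the path and S8-C6 measuring 1.87 Å at the product end of the path. The optimised transition state has C6-Cl5 measuring 2.56 Å at the transition state. The forecast of 2.40 Å for C6-Cl5 came out 0.16 Å too short. The same structure has S8-C6 measuring 2.66 Å. The forecast of 2.50 Å for S8-C6 came out 0.16 Å too short. Its three reacting atoms make an angle S8-C6-Cl5 of 152° at the transition state.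

The next question concerns the bonding itself. Charges are IAO charges and bond orders are Wiberg bond orders in the IAO basis, at B3LYP-D3(BJ)/ma-def2-SVP (with p functions on hydrogen). The transition state carries an S8-C6 bond order of 0.29 at the transition state and a C6-Cl5 bond order of 0.33. S8-C6 has made 31% of its change in bond order. C6-Cl5 has made 65% of its change in bond order. On average the two forming and breaking bonds stand at 48% of their change in bond order. The blind forecast that the transition state would be late does not hold: the transition state is central. The path runs in one stage, and at the transition state, S8-C6 is less advanced than C6-Cl5.

What has passed between the two molecules by that point? Partner A has given up 0.23 e of charge at the transition state, and partner B has taken up 0.23 e of charge at the transition state.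

The remaining questions are about energy. What follows is electronic energy at ωB97M-V/def2-TZVP on geometries from B3LYP-D3(BJ)/ma-def2-SVP (with p functions on hydrogen) in a conductor-like polarizable continuum model of acetonitrile wherever nothing else is named, with each barrier counted from the separated molecules; the geometries were optimised in that medium too.

Which pair of frontier orbitals stands closer? Partner A has the HOMO of partner A at -6.4 eV at B3LYP-D3(BJ)/ma-def2-SVP (with p functions on hydrogen). Partner B has the LUMO of partner B at 0.1 eV at B3LYP-D3(BJ)/ma-def2-SVP (with p functions on hydrogen). The gap from the HOMO of partner A to the LUMO of partner B at B3LYP-D3(BJ)/ma-def2-SVP (with p functions on hydrogen), 6.4 eV, is smaller than the gap from the HOMO of partner B to the LUMO of partner A at B3LYP-D3(BJ)/ma-def2-SVP (with p functions on hydrogen), 7.2 eV.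

What does it cost to bring each molecule into the shape it has at the transition state? The electronic distortion energy of partner B at B3LYP-D3(BJ)/ma-def2-SVP (with p functions on hydrogen) in a conductor-like polarizable continuum model of acetonitrile, 23.5 kcal/mol, is larger than that of partner A, 0.1 kcal/mol. Set against that cost stands an electronic interaction energy of -9.5 kcal/mol between the two distorted partners at the transition state at B3LYP-D3(BJ)/ma-def2-SVP (with p functions on hydrogen) in a conductor-like polarizable continuum model of acetonitrile.

What separates the two ends of the step? For the whole step the calculation gives a reaction energy of 2.8 kcal/mol in electronic energy between the separate, relaxed molecules of the two sides at ωB97M-V/def2-TZVP//B3LYP-D3(BJ)/ma-def2-SVP (with p functions on hydrogen) in a conductor-like polarizable continuum model of acetonitrile.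

That leaves the climb itself. One figure for it is a barrier of 14.0 kcal/mol in electronic energy above the separated molecules at B3LYP-D3(BJ)/ma-def2-SVP (with p functions on hydrogen) in a conductor-like polarizable continuum model of acetonitrile. The other figure is a barrier of 23.8 kcal/mol in electronic energy above the separated molecules at ωB97M-V/def2-TZVP//B3LYP-D3(BJ)/ma-def2-SVP (with p functions on hydrogen) in a conductor-like polarizable continuum model of acetonitrile. The blind forecast of 27.0 kcal/mol for the barrier in electronic energy above the separated molecules at ωB97M-V/def2-TZVP//B3LYP-D3(BJ)/ma-def2-SVP (with p functions on hydrogen) in a conductor-like polarizable continuum model of acetonitrile came out 3.2 kcal/mol too high.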